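The forecaster thought of the ring-closing stage of a Nazarov-type cyclization as soon as it saw the structures. A synthetic chemist can follow that thought from the drawings alone. The reactant `[OH+]=[C:9]([CH:1]=[CH2:2])/[CH:6]=[CH:7]/[c:8]1ccco1` is a cation with the protonated carbonyl oxygen on C9. C9 carries a bare vinyl group, made of C1 and C2, on one side. On the other side it carries an alkene, made of C6 and C7, and C7 bears a furan ring through C8. The product `O[C:9]1=[CH:6][C@H:7]([c:8]2ccco2)[CH2:2][CH+:1]1` holds a five-membered carbon ring. Laying the two drawings side by side, C2 and C7 are the ends that join. C2-C7 forms and no bond breaks. C2-C1 drops to a single bond, and so do C6-C7 and the bond from C9 to oxygen, while C6-C9 rises to a double bond. The hydroxyl stays on C9, while the positive charge, drawn on oxygen at the start, is drawn on C1 at the finish. C7 ends as a ring carbon with one hydrogen and the furan ring, and C2 ends as a ring methylene.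

The forecaster pictured the two ends twisting toward each other until they began to overlap. The forecaster argued that the hydroxyl on C9 would help the open cation and the closed one alike, and that it would change the barrier little, but the premise is probably mistaken: the hydroxyl shares the charge of the open cation and helps much less on the middle carbon of the closed allyl cation. The forecaster reasoned that the furan ring would share the positive charge in the open cation, and that this help would be lost once C7 became a saturated ring carbon. That loss should push the barrier up somewhat. The unsubstituted vinyl end should meet C7 freely. On that probably mistaken premise about the hydroxyl, the closed allyl cation should also be well stabilized by that group, and the step should then run downhill or close to level. From these opposing pulls the forecaster inferred a figure for the barrier. The forecaster expected the new bond to be partly made at the transition state, with the two ends at a distance between the open and closed geometries. The forecaster reasoned that a step close to level should have a central transition state.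

Now for the calculation. What follows is electronic energy at ωB97M-V/def2-TZVP on geometries from B3LYP-D3(BJ)/def2-SVP in the gas phase wherever nothing else is named, with each barrier counted from the minimum at the reactant end of the path. The saddle point has a single imaginary frequency of 497i cm-1. The climb to it comes out as a 24.0 kcal/mol barrier in electronic energy above the minimum at the reactant end of the path at ωB97M-V/def2-TZVP//B3LYP-D3(BJ)/def2-SVP in the gas phase. The blind forecast of 15.0 kcal/mol for the barrier in electronic energy above the minimum at the reactant end of the path at ωB97M-V/def2-TZVP//B3LYP-D3(BJ)/def2-SVP in the gas phase lies 9.0 kcal/mol under the calculated value. Between the open cation and the closed ring, the calculation has a reaction energy in electronic energy between the minima at the two ends of the path at ωB97M-V/def2-TZVP//B3LYP-D3(BJ)/def2-SVP in the gas phase that comes to 14.3 kcal/mol. At this level of theory the step runs uphill between those minima, against the forecaster's guess of downhill or close to level.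

Next comes the geometry of the new bond. The closed ring has a C2-C7 distance of 1.54 Å at the product end of the path, and the optimised saddle point has a C2-C7 distance of 1.93 Å at the transition state. The forecast of 2.15 Å for C2-C7 is 0.22 Å longer than the calculated value.

The electrons come next. The bond orders are of Wiberg's kind, in the IAO basis and the charges are IAO charges, at B3LYP-D3(BJ)/def2-SVP. The joining carbons start with a charge of -0.19 e on C2 at the reactant end of the path, and the saddle point shows a charge of -0.21 e on C2 at the transition state. The other end of the new bond has a charge of -0.04 e on C7 at the reactant end of the path, and then a charge of -0.08 e on C7 at the transition state.

Turning to the bonds themselves, the new link appears as C2-C7 with a bond order of 0.54. C2-C7 has made 54% of its change in bond order. Around the framework the calculation has C2-C1 with a bond order of 1.37, C6-C7 with a bond order of 1.19 and C1-C9 with a bond order of 1.27. The link to the furan ring stands at C7-C8 with a bond order of 1.16. As for the place of the saddle point along the path, the blind forecast that the transition state would be central holds: the transition state is central.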